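`C[C:1]([O:2][CH2:9][C:5](C1CC1)=[CH2:6])=[S:7]`

The ring where the bonds change has six atoms, C1, O2, C9, C5, C6 and S7, and in the calculation it is a chair at the transition state. The step as drawn, for my own later reference: `C[C:1]([O:2][CH2:9][C:5](C1CC1)=[CH2:6])=[S:7]>>C[C:1](=[O:2])[S:7][CH2:6][C:5](C1CC1)=[CH2:9]`. As drawn, from left to right, this step is a [3,3] rearrangement of an O-allylic thiono compound to the S-allylic thiolo compound, drawn as one step.

On the left stands the thiono compound `[CH2:6]=[C:5]([CH2:9][O:2][C:1](C)=[S:7])C1CC1`: sulfur S7 is the doubly bonded atom on C1, and O2 carries the allylic chain through its methylene carbon C9. Along that chain, C5 is the middle carbon and C6 is the terminal methylene, joined to C5 by the double bond. On the right stands the thiolo compound `[CH2:9]=[C:5]([CH2:6][S:7][C:1](C)=[O:2])C1CC1`: oxygen O2 is now the doubly bonded atom on C1, and S7 carries the chain through C6, with C9 as the terminal methylene. S7-C6 is the new bond, and O2-C9 breaks. On the heteroatom side, C1-O2 rises to a double bond and S7-C1 drops to a single bond. On the chain, C9-C5 rises to a double bond and C5-C6 drops to a single bond. C1 bears a methyl group and C5 bears a cyclopropyl group. Neither C9 nor C6 bears a substituent: each end of the chain is a plain methylene.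

The geometries, the harmonic frequencies and the energies all come from one level, B3LYP-D3(BJ)/def2-SVP in the gas phase; in this class one molecule becomes another; for both reaction energies the reactant side's energy is taken off the product side's: a difference between the reactant and the product, each at its lowest located minimum. This step's reaction energy is -12.9 kcal/mol in electronic energy and -14.1 kcal/mol with zero-point energy: a correction of -1.2 kcal/mol. Every vibration keeps some energy even at absolute zero, its zero-point energy; no molecule is gained or lost here, so the correction reflects stiffer or softer vibrations, not more or fewer of them. Whatever the class, over 14,077 computed steps in which one molecule becomes another, the largest with 26 non-hydrogen atoms, the correction has a median of 0.0 kcal/mol, and four in five lie between -0.9 kcal/mol and +1.8 kcal/mol; without a class to go by, the estimate is the electronic reaction energy itself, give or take 1.8 kcal/mol. In this class by itself 344 steps are counted: a median correction of -0.8 kcal/mol, with four in five from -1.0 kcal/mol to -0.7 kcal/mol; the step told here stands under that range. With the class known, take 0.8 kcal/mol off a further step's electronic reaction energy to get the one with zero-point energy, with a margin of 0.2 kcal/mol, that range's farthest reach from its median; it is the correction's spread that the margin measures: how accurate the reaction energy is at this level is another matter. On this step the coarser rule adds nothing: -12.9 kcal/mol against -14.1 kcal/mol computed, 1.2 kcal/mol apart, inside the coarser rule's margin of 1.8 kcal/mol. With the class known, -12.9 kcal/mol less 0.8 kcal/mol comes to -13.7 kcal/mol, which leaves 0.4 kcal/mol to the computed -14.1 kcal/mol, outside the class's margin of 0.2 kcal/mol; on this step the class's rule is the closer of the two.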